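The bonds to be made and broken stand in the labels of `COC(=O)C1(C(=O)OC)C[CH:3]([S@:7](C)=[O:6])[CH2:5]1>>COC(=O)C1(C(=O)OC)C[CH:3]=[CH:5]1.C[S:7][OH:6]`: H5-O6 forms, H5-C5 breaks and C3-S7 breaks. Let us read the left side slowly. We have a ring of four carbon atoms, with two ester groups on one ring carbon. S7 is bonded to C3 and carries O6 and a methyl group, and H5 is bonded to C5, the ring neighbour of C3. So the hydrogen passes from C5 to O6, S7 parts from C3, S7-O6 drops to a single bond, and C5-C3 rises to a double bond. What departs is `CSO`, and what stays behind is the ring `COC(=O)C1(C(=O)OC)C=CC1`.

The step drawn here, read from left to right, is a sulfoxide syn elimination.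

Two questions go on the board now. How high is the saddle point of this step, and how far does that number differ from one level to the next? The saddle point and the minima on both sides were optimised at B3LYP-D3(BJ)/def2-SVP, and every other level we look at today is a single point on those geometries.

Here the level is B3LYP-D3(BJ)/def2-SVP in the gas phase, energies are told in electronic energy and a barrier is measured from the reactant at its lowest located minimum, save where something else is named. For the step, the calculation finds a barrier of 27.6 kcal/mol at B3LYP-D3(BJ)/def2-SVP in the gas phase, in electronic energy, above the reactant at its lowest located minimum. Between the two sides it has a 21.4 kcal/mol reaction energy at B3LYP-D3(BJ)/def2-SVP in the gas phase, in electronic energy, between the separate, relaxed molecules of the two sides.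

Now we leave the geometries alone and take the other levels one by one, beginning with ωB97X-D/6-311+G(d,p). Its single point gives a barrier of 34.6 kcal/mol at ωB97X-D/6-311+G(d,p)//B3LYP-D3(BJ)/def2-SVP in the gas phase, in electronic energy, above the reactant at its lowest located minimum. For the two sides we write down a 19.0 kcal/mol reaction energy at ωB97X-D/6-311+G(d,p)//B3LYP-D3(BJ)/def2-SVP in the gas phase, in electronic energy, between the separate, relaxed molecules of the two sides. What is the shift? From B3LYP-D3(BJ)/def2-SVP to ωB97X-D/6-311+G(d,p)//B3LYP-D3(BJ)/def2-SVP the barrier, counted from the reactant at its lowest located minimum, rises by 7.0 kcal/mol; both barriers are in electronic energy in the gas phase.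

We keep that name on the board and swap the basis set, which brings us to ωB97X-D/def2-TZVP. Here the computed value is a barrier of 39.7 kcal/mol at ωB97X-D/def2-TZVP//B3LYP-D3(BJ)/def2-SVP in the gas phase, in electronic energy, above the reactant at its lowest located minimum. The two sides stand at a 26.4 kcal/mol reaction energy at ωB97X-D/def2-TZVP//B3LYP-D3(BJ)/def2-SVP in the gas phase, in electronic energy, between the separate, relaxed molecules of the two sides. And the shift from our starting level? From B3LYP-D3(BJ)/def2-SVP to ωB97X-D/def2-TZVP//B3LYP-D3(BJ)/def2-SVP the barrier, counted from the reactant at its lowest located minimum, rises by 12.1 kcal/mol; both barriers are in electronic energy in the gas phase.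

One more name remains, so we turn to its column on the board. Its single point yields a barrier of 39.7 kcal/mol at ωB97M-V/def2-TZVP//B3LYP-D3(BJ)/def2-SVP in the gas phase, in electronic energy, above the reactant at its lowest located minimum. For the two sides, we note a 26.5 kcal/mol reaction energy at ωB97M-V/def2-TZVP//B3LYP-D3(BJ)/def2-SVP in the gas phase, in electronic energy, between the separate, relaxed molecules of the two sides. We close the column with its shift: from B3LYP-D3(BJ)/def2-SVP to ωB97M-V/def2-TZVP//B3LYP-D3(BJ)/def2-SVP the barrier, counted from the reactant at its lowest located minimum, rises by 12.1 kcal/mol; both barriers are in electronic energy in the gas phase.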